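The bonds to make in `CO/[CH:7]=[CH:3]/[CH:6]=[CH:8]/C.N#C[C:1]#[CH:2]>>CO[C@@H:7]1[CH:3]=[CH:6][C@H:8](C)[C:1](C#N)=[CH:2]1` are C8-C1 and C7-C2, and no bond breaks outright. As drawn, from left to right, this step is a Diels-Alder reaction with an alkyne as the dienophile.

The diene is the chain running from C7 through C3 and C6 to C8. C3-C7 and C8-C6 are its two double bonds, both drawn trans, and C6-C3 is the single bond between them. C3 and C6 carry one hydrogen each. Each end of the diene carries a hydrogen and one substituent: C7 holds a methoxy group through its oxygen, and C8 holds a methyl group. The alkyne has a cyano group on C1 and a hydrogen on C2, so its two ends differ. As drawn, the pairing joins the methyl-bearing C8 to the cyano-bearing C1, and the methoxy-bearing C7 to the hydrogen-bearing C2.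

Along the diene, C3-C7 drops to a single bond, C8-C6 drops to a single bond, and C6-C3 rises to a double bond. In the alkyne, C1-C2 goes from a triple bond to a double bond. New in the product is a ring of six carbons with two double bonds, C6-C3 and C1-C2. C7 now bears the methoxy group and a hydrogen, C8 bears the methyl group and a hydrogen, and each of these two carbons is drawn with a defined configuration. The methyl and cyano groups stand on neighbouring ring carbons, and C2 lies between the cyano-bearing C1 and the methoxy-bearing C7.

Both barriers are electronic energies in the gas phase, counted from the separated molecules, on geometries from B3LYP-D3(BJ)/def2-SVP. 20.5 kcal/mol at B3LYP/def2-SVP, 11.8 kcal/mol at B3LYP-D3(BJ)/def2-SVP: this step's barrier moves by -8.7 kcal/mol between the two. For that change the class's median is -8.5 kcal/mol over 78 steps computed alike; eight of ten lie between -9.8 kcal/mol and -7.3 kcal/mol; this step lies inside that span. In eight of ten or more of these steps the class's median, added to the barrier at B3LYP/def2-SVP, gave the barrier at B3LYP-D3(BJ)/def2-SVP to within 1.3 kcal/mol: on a next step of the class computed alike allow for that much. On this step itself 20.5 kcal/mol with the median added gives 12.0 kcal/mol, 0.2 kcal/mol from the 11.8 kcal/mol at B3LYP-D3(BJ)/def2-SVP: within that allowance; with nothing added the two barriers lie 8.7 kcal/mol apart; this step is itself among the 78 steps counted.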